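`C/[CH:1]=[CH:9]/[CH:4]=[CH2:6].FC[CH:5]=[O:2]>>C[C@H:1]1[CH:9]=[CH:4][CH2:6][O:2][C@@H:5]1CF`

`C/[CH:1]=[CH:9]/[CH:4]=[CH2:6].CC(C)OC[CH:5]=[O:2]>>CC(C)OC[C@@H:5]1[C@@H:1](C)[CH:9]=[CH:4][CH2:6][O:2]1`

One class holds both reactions shown: taken from left to right as drawn, either one is a hetero-Diels-Alder reaction of a diene with a heterodienophile.

Both members start from the same diene, a chain of four carbons, C1, C9, C4 and C6, with double bonds between C1 and C9 and between C4 and C6 and a methyl group on C1. In both members the other molecule on the left-hand side is an aldehyde, whose carbon C5 is double-bonded to O2. The right-hand side of each reaction is a single molecule with a ring of six atoms, running C1, C9, C4, C6, O2, C5. The right-hand side has two bonds that the left-hand side has not: C1-C5 and C6-O2. No pair of bonded atoms comes apart, but double bonds are gone: C1-C9, C4-C6 and C5-O2 each drop to a single bond, and C9-C4 rises to a double bond. The one changed group stands on the methylene carbon bonded to C5: the fluoro member has a fluorine atom there, the isopropoxy member an isopropoxy group joined through its oxygen. That carbon stands next to C5 on both sides, so the changed group sits further off, one atom removed from C5.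

The four numbers rest on the structures optimised at B3LYP-D3(BJ)/def2-SVP; the reaction energies compared are electronic ones, for the gas phase; lower means more negative or less positive, and a lower member is named only where the two differ by more than 1.0 kcal/mol; a reaction energy is, for both members, the difference between the separate, relaxed molecules of the two sides, left-hand side subtracted from right-hand side. At B3LYP/def2-SVP the fluoro member shows a reaction energy of -21.0 kcal/mol, the isopropoxy member one of -19.2 kcal/mol; the fluoro member's reaction energy is the lower of the two, by 1.8 kcal/mol. The reaction energies at B3LYP-D3(BJ)/def2-SVP are -27.6 kcal/mol (the fluoro member) and -26.2 kcal/mol (the isopropoxy member): the fluoro member is lower in reaction energy by 1.4 kcal/mol. On paper, the isopropoxy member's reaction forwards and the fluoro member's backwards add up to an exchange, whose energy is the isopropoxy member's reaction energy less the fluoro member's. On going from B3LYP/def2-SVP to B3LYP-D3(BJ)/def2-SVP the reaction energy of the fluoro member shifts by -6.6 kcal/mol, the one of the isopropoxy member by -7.0 kcal/mol; the difference reads +1.8 kcal/mol at B3LYP/def2-SVP and +1.4 kcal/mol at B3LYP-D3(BJ)/def2-SVP and so changes by 0.4 kcal/mol. For this class the count runs over 1,499 pairs, which draw on 1,358 reactions: signs aside, the median is 6.8 kcal/mol for a reaction energy's shift and 0.4 kcal/mol for a difference's change, and 1.3 kcal/mol bounds the change in eight pairs out of ten; ranking is possible at B3LYP/def2-SVP for 1,148 pairs: at B3LYP-D3(BJ)/def2-SVP the ranking comes out the same in 1,013, opposite in 6, too close to call in 129; this pair was itself counted for the class. For a pair of the class that was not counted, estimate the difference at B3LYP-D3(BJ)/def2-SVP by the one at B3LYP/def2-SVP; eight times out of ten the two lie within 1.3 kcal/mol; the lower member stays the lower in 1,013 of 1,148 pairs that can be ranked; single reaction energies are shifted at least twice as much, 6.8 kcal/mol against 0.4 kcal/mol in the median; the 1.3 kcal/mol reflects how the differences scatter, not how accurate either level is. This pair: a change of 0.4 kcal/mol in the difference, within the 1.3 kcal/mol that covers eight pairs in ten; the ranking is the same both times: the fluoro member lies lower at B3LYP/def2-SVP and at B3LYP-D3(BJ)/def2-SVP.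

How often such an estimate holds was counted on some computed cases of the class; for further cases it may hold less often.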